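Notes to self on the boat path of this rearrangement, forecast against calculation.

The forecaster's first thought on seeing the structures was that this should be a shift of the sigma bond around a chain of six carbons, with the changes expected to run together. What can be read off the drawing: the reactant is `CCO[C@@H:9]([CH2:3][CH:6]=[CH2:2])[CH:5]=[CH2:8]`, the product `CCO/[CH:9]=[CH:5]\[CH2:8][CH2:2][CH:6]=[CH2:3]`. C9 carries the ethoxy group and is joined to C3 on one side and to the vinyl group C5, C8 on the other. C3-C9 breaks. C2-C8 forms between the two methylene ends of the alkenes. C6-C3 rises to a double bond and C9-C5 rises to a double bond, while C2-C6 drops to a single bond and C5-C8 drops to a single bond. In the product the oxygen sits directly on the new C9-C5 double bond. The reacting atoms form a ring of six at the saddle point, and the arrangement asked about is the boat.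

On where the saddle point lies, the forecaster reasoned that the oxygen lone pair would delocalise into the new double bond of the product. It thought that this should release only a small amount of energy, so the transition state was expected to sit roughly midway along the path.

On the two distances, the forecaster argued that a donor oxygen on C9 would stabilise a partly dissociated pair of allyl-like fragments and should weaken the bond being cleaved. The forecaster concluded that C3-C9 should be stretched clearly beyond C2-C8 at the saddle point.

On the height, the forecaster pictured the boat as two eclipsed allyl parts, with repulsion expected between the central carbons C6 and C5, so the boat should cost extra over the chair. The forecaster assumed the boat value of the unsubstituted diene as a starting point. It reasoned that the oxygen on C9 should take something off that value, and that the conjugation developing in the product would help a little further.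

Now the calculation, geometry to begin with. The optimised saddle point has C2-C8 at 2.35 Å at the transition state, on its way to C2-C8 at 1.55 Å at the product end of the path. For this distance, the blind forecast of 2.05 Å for C2-C8 at the transition state came out 0.30 Å too short. The other bond starts with C3-C9 at 1.54 Å at the reactant end of the path and the saddle point shows C3-C9 at 2.28 Å at the transition state. The forecast of 2.30 Å for C3-C9 came out 0.02 Å too long, which counts as a hit. Side by side: C3-C9 at the transition state, 2.28 Å, is shorter than C2-C8, 2.35 Å. The forecast that C3-C9 would be stretched clearly beyond C2-C8 does not hold.

Next question: how far has each bond come? A convention to fix beforehand: by bond order is meant the Wiberg bond order in the IAO basis, by charge the IAO charge, at B3LYP-D3(BJ)/def2-SVP. Computed at the saddle point are C2-C8 with a bond order of 0.32 at the transition state and C3-C9 with a bond order of 0.36. Converted into progress, C2-C8 has made 32% of its change in bond order, and C3-C9 has made 63% of its change in bond order. The two forming and breaking bonds have made 48% of their change in bond order on average. About the position on the path, the blind forecast that the transition state would be central holds: this is a central transition state.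

The four pi bonds of the ring: I note C6-C3 with a bond order of 1.46 at the transition state and C9-C5 with a bond order of 1.38, then C2-C6 with a bond order of 1.53 and C5-C8 with a bond order of 1.53. The same analysis yields a synchronicity of 0.68 at the transition state, and along the path the bonds change in one stage.

Finally the energies. Convention for these notes: barriers are counted from the reactant at its lowest located minimum; unless something else is named they are given in electronic energy, in the gas phase, at ωB97M-V/def2-TZVP//B3LYP-D3(BJ)/def2-SVP. Across the step the calculation gives a -1.4 kcal/mol reaction energy in electronic energy between the separate, relaxed molecules of the two sides at ωB97M-V/def2-TZVP//B3LYP-D3(BJ)/def2-SVP in the gas phase. The climb through the boat is a barrier in electronic energy above the reactant at its lowest located minimum at ωB97M-V/def2-TZVP//B3LYP-D3(BJ)/def2-SVP in the gas phase that comes to 47.2 kcal/mol. Set against that number, the blind forecast of 38.0 kcal/mol for the barrier in electronic energy above the reactant at its lowest located minimum at ωB97M-V/def2-TZVP//B3LYP-D3(BJ)/def2-SVP in the gas phase came out 9.2 kcal/mol too low.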